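`N#CC[C:8]1=[C:6](C(F)(F)F)[CH2:4][O:3][C:5](=O)[CH2:2]1`

We write the two rings side by side and change one thing: the group on C8 is cyanomethyl in one member and 3-cyanophenyl in the other. The cyanomethyl member is `N#CC[C:8]1=[C:6](C(F)(F)F)[CH2:4][O:3][C:5](=O)[CH2:2]1`, and the 3-cyanophenyl member is `N#Cc1cccc([C:8]2=[C:6](C(F)(F)F)[CH2:4][O:3][C:5](=O)[CH2:2]2)c1`. Everything else stays as drawn, with the trifluoromethyl group on C6 and the carbonyl oxygen on C5. The ring has six atoms: C8, C6, C4, O3, C5 and C2.

Now let us push the bonds around the ring. C2-C5 breaks and C4-O3 breaks. C2-C8 rises to a double bond, C6-C4 rises to a double bond, and C8-C6 drops to a single bond. O3-C5 rises to a double bond, and carbon dioxide leaves, with a diene remaining. C8 keeps its group and both of its neighbours, yet two of the bonds that change order meet at this atom, and one of its neighbours, C2, loses C5.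

That leaves us with questions on the board. What does the change at C8 do to the barrier? What happens at the two breaking bonds, and where does the step end?

We begin with the barrier. Energies are given in electronic energy at ωB97M-V/def2-TZVP//B3LYP-D3(BJ)/def2-SVP in the gas phase, unless something else is named, and a barrier is counted from the reactant at its lowest located minimum. From the cyanomethyl member to the 3-cyanophenyl member the barrier in electronic energy above the reactant at its lowest located minimum at ωB97M-V/def2-TZVP//B3LYP-D3(BJ)/def2-SVP in the gas phase goes down by 1.4 kcal/mol, from 45.6 kcal/mol to 44.2 kcal/mol.

Next we go to each transition state, and we need our terms for the bonds there. The charges are IAO charges and the bond orders are of Wiberg's kind, in the IAO basis, at B3LYP-D3(BJ)/def2-SVP. C2 is the neighbour of C8. The bond we ask about now is C2-C5. C2-C5 stands at 42% of its change in bond order at the transition state of the cyanomethyl member, and C2-C5 stands at 37% of its change in bond order at the transition state of the 3-cyanophenyl member.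

What of the second breaking bond, C4-O3, in each member? C4-O3 is further along than C2-C5 at the transition state of the cyanomethyl member, and at the transition state of the 3-cyanophenyl member, C4-O3 is further along than C2-C5.

Let us set the remaining atoms and that second bond side by side. The two members are about the same in the share of its change in bond order that C4-O3 has made, the charge on C2, the charge on C4, the charge on O3 and the charge on C5, all at the transition state.

Where does the saddle point stand on the path between the two ends? The transition state is central in both members.

And where does the step end, with the diene and carbon dioxide apart? The reaction energy in electronic energy between the separate, relaxed molecules of the two sides at ωB97M-V/def2-TZVP//B3LYP-D3(BJ)/def2-SVP in the gas phase for the cyanomethyl member, 0.3 kcal/mol, and that for the 3-cyanophenyl member, 0.6 kcal/mol, are about the same.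

Last, we return to the pair of barriers: the barrier in electronic energy above the reactant at its lowest located minimum at B3LYP-D3(BJ)/def2-SVP in the gas phase for the cyanomethyl member, 40.3 kcal/mol, is higher than that for the 3-cyanophenyl member, 38.4 kcal/mol.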